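A: The bonds to name in `FC(F)(F)/[C:4]([C:8](c1ccccc1)=[CH2:6])=[CH:9]/[CH3:5]>>FC(F)(F)/[C:4](=[C:8](\c1ccccc1)[CH3:6])[CH:9]=[CH2:5]` are H5-C5, which breaks, and H5-C6, which forms.
B: So one hydrogen changes carbons. What happens to the carbons between the two ends?
A: The chain runs C5, C9, C4, C8, C6. C5-C9 rises to a double bond. C4-C8 rises to a double bond. C9-C4 drops to a single bond. C8-C6 drops to a single bond.
B: Where do the substituents stand?
A: The trifluoromethyl group stands on C4 and the phenyl ring stands on C8, and both stay where they are. C5 begins as a methyl carbon and ends as the methylene end of a vinyl group. C6 begins as a methylene end and ends as a methyl carbon on C8.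
A: As drawn, from left to right, this step is a [1,5]-sigmatropic hydrogen shift.
B: Then the open questions. How high is the saddle point above the reactant? How far does that number move when the energy method changes on the same geometries? And where does the path end, relative to where it began?
A: Take them in turn. For the energies, the level is ωB97M-V/def2-TZVP//B3LYP-D3(BJ)/def2-SVP in the gas phase and the energies are given in electronic energy, unless something else is named; a barrier is counted from the reactant at its lowest located minimum.
A: This step faces a 40.6 kcal/mol barrier in electronic energy above the reactant at its lowest located minimum at ωB97M-V/def2-TZVP//B3LYP-D3(BJ)/def2-SVP in the gas phase.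
B: That is one number for one saddle point. What do the other methods give, with the structures left untouched?
A: On the geometries optimised at B3LYP-D3(BJ)/def2-SVP, the saddle point's and those of the minima on both sides, the barrier in electronic energy above the reactant at its lowest located minimum in the gas phase comes to 36.5 kcal/mol at B3LYP-D3(BJ)/def2-SVP, 37.7 kcal/mol at B3LYP/6-31G(d), 37.7 kcal/mol at B3LYP-D3(BJ)/6-31G(d), 39.9 kcal/mol at M06-2X/6-31G(d) and 40.6 kcal/mol at ωB97M-V/def2-TZVP.
B: Now set them one by one against the method that produced the geometries. What does each shift come to?
A: Going from B3LYP-D3(BJ)/def2-SVP to B3LYP/6-31G(d)//B3LYP-D3(BJ)/def2-SVP, in electronic energy in the gas phase, raises the barrier, counted from the reactant at its lowest located minimum, by 1.2 kcal/mol.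
B: And the next one?
A: Going from B3LYP-D3(BJ)/def2-SVP to B3LYP-D3(BJ)/6-31G(d)//B3LYP-D3(BJ)/def2-SVP, in electronic energy in the gas phase, raises the barrier, counted from the reactant at its lowest located minimum, by 1.2 kcal/mol.
B: The last of the three?
A: Going from B3LYP-D3(BJ)/def2-SVP to M06-2X/6-31G(d)//B3LYP-D3(BJ)/def2-SVP, in electronic energy in the gas phase, raises the barrier, counted from the reactant at its lowest located minimum, by 3.4 kcal/mol.
B: That leaves the third question. With the former H5 now on C6 and the methyl group on C8, what separates the two ends of the path?
A: This step has a reaction energy of 5.1 kcal/mol in electronic energy between the minima at the two ends of the path at ωB97M-V/def2-TZVP//B3LYP-D3(BJ)/def2-SVP in the gas phase. The path has a reaction energy of 5.4 kcal/mol in electronic energy between the minima at the two ends of the path at B3LYP-D3(BJ)/def2-SVP in the gas phase.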